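`C[C:9]1=[CH:4]C[CH:7]=[CH:6]1.N#C[C:8](C#N)=[CH2:5]`

I start with the ring in which the bonds change. Six atoms: C4, C9, C6, C7 from one molecule, C5 and C8 from the other. The first partner is `C[C:9]1=[CH:4]C[CH:7]=[CH:6]1`, a five-membered carbocycle with two double bonds and a methyl group on C9. The second is `[CH2:5]=[C:8](C#N)C#N`, where C8 carries both cyano groups and C5 is a methylene end. I read the changes off the drawings. C4-C8 forms. C7-C5 forms. C9-C6 rises to a double bond. C4-C9 drops to a single bond. C6-C7 drops to a single bond. C8-C5 drops to a single bond. The product is `CC1=C[C@@H]2C[C@H]1C(C#N)(C#N)C2`, a bicycle.

That is one saddle point. How high is it? And which height do I mean? What kind of energy, and counted from where?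

I fix a convention: unless something else is named, an energy here is an electronic energy at ωB97M-V/def2-TZVP on geometries from B3LYP-D3(BJ)/def2-SVP in the gas phase, and a barrier is counted from the separated molecules. With that fixed, the calculation finds a barrier of 6.2 kcal/mol in electronic energy above the separated molecules at ωB97M-V/def2-TZVP//B3LYP-D3(BJ)/def2-SVP in the gas phase.

Now I walk through the kinds of energy. Zero-point energy is the vibrational energy that a molecule keeps even in its lowest vibrational state. With it included I have a barrier of 8.1 kcal/mol in electronic energy with zero-point energy above the separated molecules at ωB97M-V/def2-TZVP//B3LYP-D3(BJ)/def2-SVP in the gas phase. Next, enthalpy. The same saddle point shows a barrier of 7.5 kcal/mol in enthalpy above the separated molecules at ωB97M-V/def2-TZVP//B3LYP-D3(BJ)/def2-SVP in the gas phase. Next, free energy. Here the computed value is a barrier of 20.7 kcal/mol in free energy (harmonic, 1 atm) above the separated molecules at ωB97M-V/def2-TZVP//B3LYP-D3(BJ)/def2-SVP in the gas phase. How is that step seen on the geometry level itself? There, going from electronic energy to free energy (harmonic, 1 atm) at B3LYP-D3(BJ)/def2-SVP in the gas phase raises the barrier, counted from the separated molecules, by 14.5 kcal/mol.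

What do the low modes do? Treated the other way, they lead to a barrier of 21.2 kcal/mol in free energy (low modes after Grimme, 1 atm) above the separated molecules at ωB97M-V/def2-TZVP//B3LYP-D3(BJ)/def2-SVP in the gas phase. And the standard state? I return to the harmonic treatment and change the state alone, which leaves a barrier of 18.8 kcal/mol in free energy (harmonic, 1 M) above the separated molecules at ωB97M-V/def2-TZVP//B3LYP-D3(BJ)/def2-SVP in the gas phase. With both changes made, I arrive at a barrier of 19.3 kcal/mol in free energy (low modes after Grimme, 1 M) above the separated molecules at ωB97M-V/def2-TZVP//B3LYP-D3(BJ)/def2-SVP in the gas phase.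

Now the starting point of the count. From where else can I count? I move the zero and obtain a barrier of 13.0 kcal/mol in electronic energy above the complex of the two partners at ωB97M-V/def2-TZVP//B3LYP-D3(BJ)/def2-SVP in the gas phase. In free energy the same zero yields a barrier of 15.8 kcal/mol in free energy (harmonic, 1 atm) above the complex of the two partners at ωB97M-V/def2-TZVP//B3LYP-D3(BJ)/def2-SVP in the gas phase. How far apart do the two zeros lie on the geometry level? In the calculation, counted from the complex of the two partners the barrier in electronic energy at B3LYP-D3(BJ)/def2-SVP in the gas phase is 9.4 kcal/mol higher than counted from the separated molecules. The depth of the complex is no sharp number here: in a double-zeta basis close partners borrow each other's basis functions, and that lowers both the complex and the transition state by a few kcal/mol against the separated molecules.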